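In `[F-:9].C[S@+:2](CC1CC1)[CH3:6]>>[F:9][CH3:6].C[S:2]CC1CC1`, sulfur S2 holds the positive charge and three carbon groups. One is the methyl carbon C6, which carries three hydrogens beside its bond to S2. The second is another methyl group, and the third is a methylene group. That methylene group is bonded to a three-membered carbon ring. Fluoride, F9, holds the negative charge. F9-C6 forms and C6-S2 breaks in the same step. S2 keeps its other two groups and ends neutral, and C6 ends up bonded to F9. The step drawn here, read from left to right, is a bimolecular nucleophilic substitution at an onium salt by an anion.

How high is the barrier of this step, and what does a number for it stand on? The terms come before the number: unless something else is named, an energy here is an electronic energy at ωB97M-V/def2-TZVP on geometries from B3LYP-D3(BJ)/ma-def2-SVP (with p functions on hydrogen) in a conductor-like polarizable continuum model of acetonitrile and a barrier is counted from the separated molecules; the geometries were optimised in that medium too. On these terms the climb to the saddle point comes out as a barrier of 11.8 kcal/mol at ωB97M-V/def2-TZVP//B3LYP-D3(BJ)/ma-def2-SVP (with p functions on hydrogen) in a conductor-like polarizable continuum model of acetonitrile, in electronic energy, above the separated molecules.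

From which other starting point can the count run? The two partners also form a complex, a minimum at the reactant end of the path. The same saddle point carries a barrier of 25.5 kcal/mol at ωB97M-V/def2-TZVP//B3LYP-D3(BJ)/ma-def2-SVP (with p functions on hydrogen) in a conductor-like polarizable continuum model of acetonitrile, in electronic energy, above the complex of the two partners.

How far apart do the two zeros lie? Counted from the complex of the two partners the barrier in electronic energy at B3LYP-D3(BJ)/ma-def2-SVP (with p functions on hydrogen) in a conductor-like polarizable continuum model of acetonitrile is 6.6 kcal/mol higher than counted from the separated molecules. One caution: in a basis of this size each partner borrows the other's basis functions once the two are close, which lowers the complex and the transition state by a few kcal/mol against the separated molecules (basis-set superposition).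

What happens when the structures stay fixed and only the method for the energy changes? One set of structures, the saddle point and the minima on both sides as optimised at B3LYP-D3(BJ)/ma-def2-SVP (with p functions on hydrogen), gives a barrier in electronic energy above the separated molecules in a conductor-like polarizable continuum model of acetonitrile of 14.9 kcal/mol at B3LYP-D3(BJ)/ma-def2-SVP (with p functions on hydrogen), 9.7 kcal/mol at B3LYP-D3(BJ)/def2-TZVP, 13.8 kcal/mol at ωB97X-D/def2-TZVP and 11.8 kcal/mol at ωB97M-V/def2-TZVP.

Where does the step lead once C6 is bonded to F9? The step has a -6.8 kcal/mol reaction energy at ωB97M-V/def2-TZVP//B3LYP-D3(BJ)/ma-def2-SVP (with p functions on hydrogen) in a conductor-like polarizable continuum model of acetonitrile, in electronic energy, between the minima at the two ends of the path. The calculation also gives a -4.0 kcal/mol reaction energy at B3LYP-D3(BJ)/ma-def2-SVP (with p functions on hydrogen) in a conductor-like polarizable continuum model of acetonitrile, in electronic energy, between the minima at the two ends of the path.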